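The ring of atoms in which the bonds change takes shape between two molecules, as the reaction is drawn: `[N-:7]=[N+:9]=[O:5].C[C:1](C)=[CH:6]C1CCCC1>>C[C:1]1(C)[O:5][N:9]=[N:7][C@H:6]1C1CCCC1`. As drawn, from left to right, this step is a 1,3-dipolar cycloaddition of nitrous oxide to an alkene.

The left side holds two separate molecules. One is an unbranched chain of three atoms, N7, N9 and O5, drawn with a double bond on each side of the central N9, a formal positive charge on N9 and a formal negative charge on N7. The other is an open-chain alkene whose double bond joins C1 and C6. Two methyl groups sit on C1, while C6 bears one hydrogen and a cyclopentyl ring. The right side holds a single molecule, drawn with no formal charges, and its five-membered ring runs through C1, O5, N9, N7 and C6. Two bonds are new on this side: O5-C1 joins the oxygen of the chain to the carbon with the methyl groups, and N7-C6 joins the terminal nitrogen to the carbon with the cyclopentyl ring. The double bond C1-C6 drops to a single bond, and O5-N9 drops to a single bond as well. In the product, C6 is drawn as a stereocentre of one specified configuration, and C1 is no stereocentre.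

Each reaction energy is the difference between the separate, relaxed molecules of the two sides: what the product side has, less what the reactant side has; the class is one in which two molecules become one; the geometries, the harmonic frequencies and the energies all come from one level, B3LYP-D3(BJ)/def2-SVP in the gas phase; free energies are for ideal gases at 298.15 K, each species at 1 atm. This step's reaction energy is -10.8 kcal/mol in electronic energy and 6.8 kcal/mol in free energy: a correction of +17.6 kcal/mol. The entropy term alone comes to +15.5 kcal/mol: the product is one molecule where two moved and turned freely, and that motion is now vibration; zero-point energy and thermal enthalpy make up the other +2.1 kcal/mol of the correction. Taking every class together, over 22,021 computed steps in which two molecules become one, none larger than 28 non-hydrogen atoms, the corrections centre on a median of +18.1 kcal/mol, with four in five between +16.1 kcal/mol and +19.7 kcal/mol; without a class to go by, the estimate is the electronic reaction energy plus 18.1 kcal/mol, give or take 2.0 kcal/mol. The margin is too narrow for some kinds of joining, though, whose correction is only about 15 kcal/mol. In this class by itself 152 steps are counted: a median correction of +14.3 kcal/mol, with four in five from +13.6 kcal/mol to +15.3 kcal/mol; the step told here stands over that range. The finer rule puts the reaction energy in free energy of a further step of the class at its electronic reaction energy plus 14.3 kcal/mol, margin 1.0 kcal/mol (how far that range reaches from its median); the two margins come from how far the corrections scatter; the error of the level itself is in neither. Worked on this step, the rule by the count of molecules gives 7.3 kcal/mol; computed: 6.8 kcal/mol; 0.5 kcal/mol apart, inside the count's margin of 2.0 kcal/mol. By the class's median, -10.8 kcal/mol plus 14.3 kcal/mol, the estimate for this step is 3.5 kcal/mol: a gap of 3.3 kcal/mol to the computed 6.8 kcal/mol, outside the class's margin of 1.0 kcal/mol; on this step the rule by the count of molecules is the closer of the two.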